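How high a barrier stands between two molecules and the five-membered ring we are drawing on the right of the board? Let us write the step out: `C[C:3]#[N+:1][S-:2].CO[C@@H](C)[CH:7]=[O:8]>>CO[C@@H](C)[C@@H:7]1[C:3](C)=[N:1][S:2][O:8]1`. The step drawn here, read from left to right, is a 1,3-dipolar cycloaddition of a nitrile sulfide to a carbonyl group. This way round is computed here as a rival to the other one; whether partners of these two kinds take it in an experiment is not said here. To keep our names straight, partner A is `C[C:3]#[N+:1][S-:2]`, which bears N1, S2 and C3, and partner B is `CO[C@@H](C)[CH:7]=[O:8]`, which bears C7 and O8.

We begin by reading the drawing. C3 has to join C7, and S2 has to join O8, so two bonds form and the ring closes through N1. C3-N1 is drawn triple on the left and double on the right. C7-O8 drops to a single bond. C3 carries a methyl group. C7 carries a hydrogen and a carbon that bears a methoxy group and a methyl group. Now we have our questions. Do the two new bonds arise in one passage over one saddle point? How long are they at that saddle point? Which partner gives electrons? What does it cost to bend each partner into shape?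

We take the path itself to begin with: the path has a single stage, and the saddle point on it has a single imaginary frequency of 448i cm-1. The optimised structure there has lengths of 1.98 Å for C3-C7 and 2.45 Å for S2-O8 at the transition state. In the product we find C3-C7 at 1.53 Å at the product end of the path and S2-O8 at 1.73 Å.

How far has each new bond come? We need a measure for that: bond orders are Wiberg bond orders in the IAO basis and charges are IAO charges, at B3LYP-D3(BJ)/def2-SVP. C3-C7 has covered 46% of the way to its product bond order at the transition state, and S2-O8 has covered 33% of the way to its product bond order. Where between the two ends does this put the saddle point? On average the two forming bonds stand at 40% of their change in bond order, and the saddle point is early.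

Now the electrons. Partner A has given up 0.23 e of charge at the transition state, and partner B has taken up 0.23 e of charge at the transition state. And what do the frontier orbitals say? The gap from the HOMO of partner B to the LUMO of partner A at B3LYP-D3(BJ)/def2-SVP, 6.9 eV, is larger than the gap from the HOMO of partner A to the LUMO of partner B at B3LYP-D3(BJ)/def2-SVP, 4.8 eV.

We can come back to our opening question. What follows is enthalpy at ωB97M-V/def2-TZVP on geometries from B3LYP-D3(BJ)/def2-SVP in the gas phase wherever nothing else is named, with each barrier counted from the complex of the two partners. The calculation gives a barrier in enthalpy above the complex of the two partners at ωB97M-V/def2-TZVP//B3LYP-D3(BJ)/def2-SVP in the gas phase that comes to 20.0 kcal/mol.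

What goes into that climb, in electronic energy? The electronic distortion energy of partner A at B3LYP-D3(BJ)/def2-SVP in the gas phase, 21.7 kcal/mol, is larger than that of partner B, 12.1 kcal/mol. Counting from the separated molecules, the 21.7 kcal/mol of electronic energy to distort partner A, the 12.1 kcal/mol of electronic energy to distort partner B and the electronic interaction energy of -24.3 kcal/mol between them add up to the barrier of 9.5 kcal/mol in electronic energy above the separated molecules at B3LYP-D3(BJ)/def2-SVP in the gas phase.

Where does the step end? We arrive at the ring with a reaction energy in enthalpy between the minima at the two ends of the path at ωB97M-V/def2-TZVP//B3LYP-D3(BJ)/def2-SVP in the gas phase that comes to -20.8 kcal/mol.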